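Student: How much does the barrier of this rearrangement depend on the level at which it is quoted?

Tutor: Let us begin with the molecule itself, `[H]/[N:5]=[C:1](/[CH:4]=[N:7]/O)[NH:2]C`. C1 is the central carbon. It carries three things: the imine nitrogen N5 with its hydrogen, the amine nitrogen N2 with a hydrogen and a methyl group, and the carbon C4. C4 bears one hydrogen and is doubly bonded to N7, and N7 carries a hydroxyl group. Now look at the product, `C[NH:2][N:7](O)[CH:4]=[C:1]=[NH:5]`. Here N2, still holding its hydrogen and its methyl group, is attached to N7. Reading one drawing against the other, N2-N7 forms and N2-C1 breaks. C1-C4 rises to a double bond, and C4-N7 drops to a single bond. The methylamino group thus travels from C1 to N7, along the chain that runs through C4. At the saddle point the reacting atoms form a ring of four atoms.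

What is open is the cost of that migration. How high is the barrier, and how does the number move when the level changes while the structures stay as they are? A convention comes before any energy: unless something else is named, an energy here is an electronic energy at B3LYP-D3(BJ)/def2-SVP in the gas phase, and a barrier is counted from the minimum at the reactant end of the path. The saddle point and the minima on both sides of it were optimised at that level, and each other level is a single point on those structures.

For the step at the geometry's own level, the calculation finds an 86.5 kcal/mol barrier in electronic energy above the minimum at the reactant end of the path at B3LYP-D3(BJ)/def2-SVP in the gas phase. Between the two ends of the path lies a 51.8 kcal/mol reaction energy in electronic energy between the minima at the two ends of the path at B3LYP-D3(BJ)/def2-SVP in the gas phase.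

Now take the second level by name. Its single points yield an 88.4 kcal/mol barrier in electronic energy above the minimum at the reactant end of the path at M06-2X/def2-TZVP//B3LYP-D3(BJ)/def2-SVP in the gas phase. As for the shift, set against B3LYP-D3(BJ)/def2-SVP, M06-2X/def2-TZVP//B3LYP-D3(BJ)/def2-SVP raises the barrier, counted from the minimum at the reactant end of the path, by 1.9 kcal/mol, both in electronic energy in the gas phase. The same single points give a 51.1 kcal/mol reaction energy in electronic energy between the minima at the two ends of the path at M06-2X/def2-TZVP//B3LYP-D3(BJ)/def2-SVP in the gas phase.

The third level comes next. The step there has an 86.5 kcal/mol barrier in electronic energy above the minimum at the reactant end of the path at ωB97M-V/def2-TZVP//B3LYP-D3(BJ)/def2-SVP in the gas phase, and alongside it stands a 51.2 kcal/mol reaction energy in electronic energy between the minima at the two ends of the path at ωB97M-V/def2-TZVP//B3LYP-D3(BJ)/def2-SVP in the gas phase. For the comparison you asked about, set against B3LYP-D3(BJ)/def2-SVP, ωB97M-V/def2-TZVP//B3LYP-D3(BJ)/def2-SVP moves the barrier, counted from the minimum at the reactant end of the path, by 0.0 kcal/mol, which counts as about the same, both in electronic energy in the gas phase.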